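What happens to the bonds in `CC(=O)c1ccc([S@:5](=O)[O:1][CH2:6][C:2]#[C:3]C)cc1>>CC(=O)c1ccc([S:5](=O)([C:3](C)=[C:2]=[CH2:6])=[O:1])cc1`, and how high is the barrier of this step?

In the reactant, S5 carries a doubly bonded oxygen, O1 and a benzene ring with an acetyl group para to the sulfur. O1 links S5 to the methylene carbon C6, C6 stands on the alkyne carbon C2, and the other alkyne carbon, C3, bears a methyl group. In the product, S5 holds two oxygen atoms and is bonded to C3, which keeps its methyl group and now heads a chain of cumulated double bonds running through C2 to the terminal methylene C6. Reading across the arrow, C3-S5 forms and C6-O1 breaks. C3-C2 drops to a double bond, while C2-C6 and O1-S5 each rise to a double bond.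

As drawn, from left to right, this step is a [2,3] rearrangement of a propargyl sulfinate to an allenyl sulfone.

How long are the forming and breaking bonds at the saddle point, and how far has each come? This saddle point has a single imaginary frequency of 406i cm-1, and its reacting atoms S5, O1, C6, C2 and C3 form a ring of five atoms. The optimised structure has lengths of 2.27 Å for C3-S5 and 1.87 Å for C6-O1 at the transition state. For comparison, there are a C6-O1 distance of 1.43 Å at the reactant end of the path and a C3-S5 distance of 1.82 Å at the product end of the path.

The bond orders are of Wiberg's kind, in the IAO basis and the charges are IAO charges, at B3LYP-D3(BJ)/def2-SVP. C3-S5 stands at 45% of its change in bond order at the transition state, and C6-O1 stands at 48% of its change in bond order. Along the carbon chain, the calculation has a bond order of 2.27 for C3-C2 and a bond order of 1.39 for C2-C6. Between sulfur and oxygen, the same structure has a bond order of 0.96 for O1-S5.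

Where does this structure lie between reactant and product? The saddle point is central, and along the path the bonds change in one stage.

What happens to the charge on the sulfur and on the ester oxygen? The sulfur appears as S5 with a charge of 1.24 e at the reactant end of the path, then as S5 with a charge of 1.51 e at the transition state. The oxygen appears as O1 with a charge of -0.56 e at the reactant end of the path, then as O1 with a charge of -0.70 e at the transition state.

How high is the barrier, and where does the step end? The level is ωB97M-V/def2-TZVP//B3LYP-D3(BJ)/def2-SVP in the gas phase, the energies are given in electronic energy and a barrier is counted from the minimum at the reactant end of the path, unless something else is named. The calculation arrives at a barrier that comes to 32.5 kcal/mol in electronic energy above the minimum at the reactant end of the path at ωB97M-V/def2-TZVP//B3LYP-D3(BJ)/def2-SVP in the gas phase. The step ends with a reaction energy that comes to -12.1 kcal/mol in electronic energy between the minima at the two ends of the path at ωB97M-V/def2-TZVP//B3LYP-D3(BJ)/def2-SVP in the gas phase.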